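The bonds to find in `CC(C)(C)[C:3]1=[CH:9][CH2:8][O:5][S@:6](=O)[CH2:2]1>>CC(C)(C)[C:3]([CH:9]=[CH2:8])=[CH2:2].O=[S:6]=[O:5]` are two that break, C2-S6 and C8-O5, while every other change is a shift of bond order between atoms already joined. As drawn, from left to right, this step is a retro-hetero-Diels-Alder loss of sulfur dioxide from a sultine to a diene.

Read round the ring of `CC(C)(C)[C:3]1=[CH:9][CH2:8][O:5][S@:6](=O)[CH2:2]1`: C3, C9, C8, O5, S6, C2 and back to C3. That makes six ring atoms, four of them carbon, one oxygen and one sulfur. C3 carries the tert-butyl group and a double bond to C9, which bears one hydrogen. C8 and C2 are both methylene groups: C8 stands between C9 and the ring oxygen O5, and C2 stands between C3 and the sulfur S6. O5 joins C8 and S6 by single bonds. S6 holds O5, C2 and a second oxygen outside the ring, drawn with a double bond, and it is a stereocentre as drawn.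

Each bond that breaks ties a heteroatom to one of the two methylene groups. Both lie in the ring, so cutting them gives two pieces: a chain of four carbons, C2, C3, C9 and C8, and a sulfur with its two oxygens. In the chain, C2-C3 rises to a double bond, C9-C8 rises to a double bond and C3-C9 drops to a single bond. In the other piece, O5-S6 rises to a double bond. The tert-butyl group stays on C3, and none of its bonds change. What is new is the diene `[CH2:8]=[CH:9][C:3](=[CH2:2])C(C)(C)C`, with methylene ends at C2 and C8, and the sulfur dioxide `O=S=O`, whose sulfur now bears two doubly bonded oxygens and no carbon.

The geometries come from B3LYP-D3(BJ)/def2-SVP; the barriers, electronic energies in the gas phase, count from the reactant at its lowest located minimum. 21.2 kcal/mol at B3LYP/def2-SVP, 19.9 kcal/mol at B3LYP-D3(BJ)/def2-SVP: this step's barrier moves by -1.3 kcal/mol between the two. That move has a median of -0.5 kcal/mol in its class (82 steps computed alike) and runs from -2.0 kcal/mol to +0.2 kcal/mol in eight of ten: this step lies inside that span. A small median move, -0.5 kcal/mol: what counts on a next step of this class computed alike is the allowance, 1.5 kcal/mol around the barrier at B3LYP/def2-SVP with the median added: it held in eight of ten or more of these steps. For this step too the sum came within the allowance: 20.7 kcal/mol, 0.8 kcal/mol from its barrier at B3LYP-D3(BJ)/def2-SVP; without the median added the miss is 1.3 kcal/mol; this step is itself among the 82 steps counted.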